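Let us put on the board what the forecaster could see, and what not. It had the two drawn molecules, the product, the bonds that change and the level of theory; it had no length, no energy and no bond order from the calculation. For names, partner A is `N#C[C:4]1=[CH:9][CH:6]=[CH:5]C1`, which bears C4, C5, C6 and C9, and partner B is `C[CH:3]=[O:2]`, which bears O2 and C3. Partner A is a five-membered carbon ring with two double bonds, and the cyano group stands on C4. Partner B is a carbonyl compound with a methyl group on C3. The whole change reads `N#C[C:4]1=[CH:9][CH:6]=[CH:5]C1.C[CH:3]=[O:2]>>C[C@@H:3]1[C@@H:5]2C[C@@:4](C#N)([CH:9]=[CH:6]2)[O:2]1`. As drawn, C5-C3 forms and C4-O2 forms, C6-C9 rises to a double bond, and C3-O2, C4-C9 and C5-C6 drop to single bonds. The reacting atoms make a ring of six at the transition state, and the arrangement is exo.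

Now the reasoning from the structures alone. The forecaster reasoned that the cyano group pulls electron density out of the ring, but mistook C4 for the ring's most electrophilic carbon, when that group makes the far end of the diene, C5, the more electrophilic end. It thought that the lone pairs on O2 make the oxygen the nucleophilic end of the carbonyl group. The forecaster concluded that the carbon-oxygen bond should be the more advanced of the two new bonds. The carbon-carbon bond was expected to trail, because to the forecaster C5 looked electron-poor as well and C3 looked encumbered by its methyl group. The forecaster argued that carbon-oxygen bonds are shorter by nature than carbon-carbon bonds, so it expected the oxygen contact to be the tighter distance at the saddle point. For the barrier, the forecaster judged that a carbonyl group without a catalyst should be a poor two-atom partner, and that the methyl group would not help. Still mistaking C4 for the electrophilic end, it reasoned that the cyano group would invite the oxygen while weakening the ring's own reach toward C3. The cost in entropy of tying two molecules into one cyclic arrangement was expected to come on top. The forecaster thought that the exo arrangement would bring no extra help, so the saddle point should sit midway along the path.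

We turn to the optimised saddle point and take the carbon-carbon contact to begin with. It has C5-C3 at 1.91 Å at the transition state. On that distance, the forecast of 2.25 Å for C5-C3 was 0.34 Å too long. The oxygen contact comes next, and the same structure shows C4-O2 at 2.08 Å. The forecast of 2.05 Å for C4-O2 was 0.03 Å too short, which counts as a hit.

How far have the two new bonds come? A word on terms before we answer: by bond order is meant the Wiberg bond order in the IAO basis, by charge the IAO charge, at B3LYP-D3(BJ)/def2-SVP. In these terms C5-C3 stands at 57% of its change in bond order at the transition state, and C4-O2 stands at 36% of its change in bond order. The forecast that the carbon-oxygen bond would be the more advanced does not hold. For the pair we can write that on average the two forming bonds stand at 47% of their change in bond order. As to where the saddle point lies on the path, the blind forecast that the transition state would be central holds: this is a central transition state.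

What remains on the board is the height of the climb. Our convention for it: unless something else is named, an energy here is a free energy (low modes after Grimme, 1 atm) at ωB97M-V/def2-TZVP on geometries from B3LYP-D3(BJ)/def2-SVP in the gas phase, and a barrier is counted from the separated molecules. The calculation arrives at a barrier in free energy (low modes after Grimme, 1 atm) above the separated molecules at ωB97M-V/def2-TZVP//B3LYP-D3(BJ)/def2-SVP in the gas phase that comes to 42.0 kcal/mol. Set against this number, the blind forecast of 33.0 kcal/mol for the barrier in free energy (low modes after Grimme, 1 atm) above the separated molecules at ωB97M-V/def2-TZVP//B3LYP-D3(BJ)/def2-SVP in the gas phase was 9.0 kcal/mol too low.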